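I start with the step as drawn: `C/[N:6]=[C:8](\C1CC1)[N-:2][N+:4]#[C:3]c1ccco1>>C[n:6]1[c:8](C2CC2)[n:2][n:4][c:3]1-c1ccco1`. What stands on the reacting atoms? C3 carries a furan ring and is drawn with a triple bond to N4. N4 bears a formal positive charge, and its neighbour N2 bears a formal negative charge. C8 carries a cyclopropyl group, is bonded to N2, and is drawn with a double bond to N6. N6 carries a methyl group. That methyl group stays on N6 in the product, and the furan ring and the cyclopropyl group also stay where they are.

The step drawn here, read from left to right, is a ring closure of an N-imidoyl nitrile imine to a 4H-1,2,4-triazole.

One bond forms: C3-N6. The product carries a five-membered ring, and the formal charges are gone. On the drawn structures, C8-N6 drops to a single bond, C3-N4 drops from a triple to a double bond, and N2-C8 gains double-bond character.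

I commit to one set of structures. The saddle point and the minima on both sides were optimised at B3LYP-D3(BJ)/def2-SVP in the gas phase. Every other level is a single point on those structures. Two questions are open. How high is the barrier at each level? How far does each single point stand from the level of the geometry?

Unless the sentence names something else, read every energy as electronic energy at B3LYP-D3(BJ)/def2-SVP in the gas phase and every barrier as measured from the minimum at the reactant end of the path.

I begin with the level of the geometry itself. The closure of C3-N6 meets a 3.5 kcal/mol barrier in electronic energy above the minimum at the reactant end of the path at B3LYP-D3(BJ)/def2-SVP in the gas phase. Now the single points, one at a time. The first of them gives a 3.5 kcal/mol barrier in electronic energy above the minimum at the reactant end of the path at B3LYP/6-31G(d)//B3LYP-D3(BJ)/def2-SVP in the gas phase. Changing the basis set brings a 4.5 kcal/mol barrier in electronic energy above the minimum at the reactant end of the path at B3LYP/def2-SVP//B3LYP-D3(BJ)/def2-SVP in the gas phase. A different functional with a different basis set comes last, with a 3.6 kcal/mol barrier in electronic energy above the minimum at the reactant end of the path at ωB97X-D/def2-TZVP//B3LYP-D3(BJ)/def2-SVP in the gas phase.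

Now I turn to the two ends of the path, in the same order of levels. The geometry's own level has a reaction energy that comes to -57.5 kcal/mol in electronic energy between the minima at the two ends of the path at B3LYP-D3(BJ)/def2-SVP in the gas phase. Next comes a reaction energy that comes to -56.7 kcal/mol in electronic energy between the minima at the two ends of the path at B3LYP/6-31G(d)//B3LYP-D3(BJ)/def2-SVP in the gas phase. Then I write down a reaction energy that comes to -55.2 kcal/mol in electronic energy between the minima at the two ends of the path at B3LYP/def2-SVP//B3LYP-D3(BJ)/def2-SVP in the gas phase. The last entry is a reaction energy that comes to -63.2 kcal/mol in electronic energy between the minima at the two ends of the path at ωB97X-D/def2-TZVP//B3LYP-D3(BJ)/def2-SVP in the gas phase.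

Back to the barrier, and to the second question. I take the levels one by one.

Set against B3LYP-D3(BJ)/def2-SVP, B3LYP/6-31G(d)//B3LYP-D3(BJ)/def2-SVP moves the barrier, counted from the minimum at the reactant end of the path, by 0.0 kcal/mol: the two values count as about the same; both barriers are in electronic energy in the gas phase.

Next I keep the basis set of the geometry and ask about the dispersion term alone. At B3LYP-D3(BJ)/def2-SVP, in electronic energy, the D3(BJ) dispersion term moves the barrier, counted from the minimum at the reactant end of the path, by 1.0 kcal/mol: the two values count as about the same.

One level remains. Set against B3LYP-D3(BJ)/def2-SVP, ωB97X-D/def2-TZVP//B3LYP-D3(BJ)/def2-SVP moves the barrier, counted from the minimum at the reactant end of the path, by 0.1 kcal/mol: the two values count as about the same; both barriers are in electronic energy in the gas phase.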